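Note to self, start from the drawing and from what sits on the reacting atoms, a carbon and a nitrogen bonded to each other: `C[C@@H:1](CO)[NH:4]C=O>>C/[C:1](CO)=[N:4]/C=O.[H][H]`. The steps classed with this one are steps that start from one molecule, taken from two public data sets and computed anew; they share one pattern of bonds with it: a hydrogen-hydrogen bond forms, a carbon-hydrogen bond breaks, a hydrogen-nitrogen bond breaks and a carbon-nitrogen single bond becomes a double bond. For the class it counts which bonds change and which of them share an atom, nothing else in the molecule; no member has more than 8 non-hydrogen atoms. C1 is a stereocentre as drawn and bears a methyl group, a hydroxymethyl group, H1 and N4. N4 bears H4 and a formyl group, so the reactant is a formamide, with a hydroxyl group at the end of the carbon arm on C1. The two hydrogens to watch sit on neighbouring atoms, H1 on C1 and H4 on N4. C1-H1 breaks and N4-H4 breaks, and H1-H4 forms: that new bond is the whole second product, a molecule of dihydrogen. At the saddle point C1, N4, H4 and H1 make up a ring of four atoms. C1-N4 rises to a double bond, and the organic product is an imine carrying the formyl group on its nitrogen. C1 now bears no hydrogen and is no longer a stereocentre; N4 bears no hydrogen either. Both barriers count from the minimum at the reactant end of the path, at B3LYP-D3(BJ)/def2-SVP in the gas phase, with geometries and harmonic frequencies of that level; in this class one molecule passes through the saddle point. A barrier with zero-point energy is the electronic barrier plus the change in the energy that vibrations retain at absolute zero. This step's barrier is 97.6 kcal/mol in electronic energy and 91.3 kcal/mol with zero-point energy: a correction of -6.3 kcal/mol. Over 50 counted steps of the class: a median correction of -6.8 kcal/mol, -8.1 kcal/mol to -6.3 kcal/mol for four in five; this step's correction lies at the upper end of that range. On a further step of the class take 6.8 kcal/mol off the electronic barrier and keep a margin of 1.3 kcal/mol: that held in at least four of five counted steps. On this step the rule predicts 90.8 kcal/mol, the calculation finds 91.3 kcal/mol, 0.5 kcal/mol away, inside the margin.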